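Which bonds change when this nitrile sulfide meets this vinyl ketone, and how high is the barrier?

Let us start with the drawing: `COC(=O)[C:9]#[N+:1][S-:7].O=C(c1ccco1)[CH:8]=[CH2:3]>>COC(=O)[C:9]1=[N:1][S:7][C@@H:8](C(=O)c2ccco2)[CH2:3]1`. In the first partner, `COC(=O)[C:9]#[N+:1][S-:7]`, the reacting part is a chain of three atoms. C9 carries the methyl ester group and is joined by a triple bond to N1, which bears a formal positive charge. N1 is joined to S7, which bears a formal negative charge. The chain therefore has a carbon at one end and a sulfur at the other. In the second partner, `[CH2:3]=[CH:8]C(=O)c1ccco1`, the double bond runs between C8 and C3. C3 is a methylene end. C8 holds one hydrogen and the ketone carbonyl, and the other side of that carbonyl carries a furan ring, joined through the ring carbon next to its oxygen.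

Now read the product, `COC(=O)[C:9]1=[N:1][S:7][C@@H:8](C(=O)c2ccco2)[CH2:3]1`. It holds a five-membered ring of C9, N1, S7, C8 and C3, and no formal charges remain. C9 has bonded to the methylene end, and S7 to the carbon that bears the ketone. So C9-C3 forms and S7-C8 forms in this step. C9-N1 drops from a triple to a double bond, and C3-C8 drops to a single bond. The ester group stays on C9, now a ring carbon, and the ketone stays on C8, a stereocentre as drawn. The nitrogen-sulfur link stands on both sides of the arrow, and the furan ring keeps its bonds as drawn.

Energies are electronic, at B3LYP-D3(BJ)/def2-SVP; the barrier is counted from the complex of the two partners; each number in a solvent rests on single points at the gas-phase geometries and is set against the gas phase; 0.5 kcal/mol or less counts as about the same. The calculation gives this step a barrier of 8.9 kcal/mol in the gas phase. In acetonitrile the conductor-like model lowers the barrier by 1.8 kcal/mol and SMD lowers it by 1.7 kcal/mol. In toluene the conductor-like model lowers the barrier by 1.0 kcal/mol and SMD lowers it by 0.8 kcal/mol. Of the two solvents in the conductor-like model, acetonitrile gives the lower barrier, by 0.8 kcal/mol. The charges are IAO charges. The labelled atoms are C9, N1 and S7 of the three-atom chain and C8 and C3 of the carbon-carbon double bond as drawn; at them C9-C3 and S7-C8 form, C9-N1 drops from a triple to a double bond, and C3-C8 drops to a single bond. The labelled atoms bear 0.15 e more charge, whatever its sign, at the transition state than at the reactant end of the path. Take 100 steps computed alike whose labelled atoms bear over 0.10 e more charge, signs aside, at the transition state: acetonitrile in the conductor-like model lowers the barrier in 64 of them, leaves it about the same in 20 and raises it in 16; this step is among the 64 with the lower barrier; in SMD acetonitrile lowers this step's barrier.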